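`FC(F)(F)[C:7]1=[C:5](C(F)(F)F)[C@@:8]2(C3OCCO3)O[C@@H:2]1[CH:6]=[CH:4]2>>FC(F)(F)[c:7]1[c:5](C(F)(F)F)[c:8](C2OCCO2)o[cH:2]1.[CH:4]#[CH:6]`

`COC(=O)C[C@:8]12O[C@H:2]([CH:6]=[CH:4]1)[C:7](C(F)(F)F)=[C:5]2C(F)(F)F>>COC(=O)C[c:8]1o[cH:2][c:7](C(F)(F)F)[c:5]1C(F)(F)F.[CH:4]#[CH:6]`

As drawn, from left to right, either reaction is a retro-Diels-Alder loss of an alkyne from a 7-oxanorbornadiene to a furan.

In the 1,3-dioxolan-2-yl member and the (methoxycarbonyl)methyl member alike, the same bicyclic skeleton is taken apart, and its atoms carry the same labels. C8 and C2 are the two bridgehead carbons, and three bridges join them: a single oxygen atom, the pair C4 and C6, and the pair C5 and C7. C6-C4 is drawn as a double bond with one hydrogen on each carbon. C5-C7 is drawn as a double bond as well, and each of its carbons bears a trifluoromethyl group. C2 bears a hydrogen.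

Two bonds break, C8-C4 and C2-C6, and none forms as drawn. C4 and C6 leave as acetylene, in which C6-C4 is a triple bond. In the ring left behind, the oxygen stays bonded to C8 and C2, C8-C5 rises to a double bond, C7-C2 rises to a double bond, and C5-C7 drops to a single bond. That ring is the furan, the second product in each reaction.

The one group that is changed sits directly on C8, a reacting atom, and it stays there in the furan. The 1,3-dioxolan-2-yl member carries a saturated five-membered ring with two oxygen atoms, attached through the carbon that lies between them. The (methoxycarbonyl)methyl member carries a methylene group in that position, and this methylene bears a methyl ester.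

Two barriers that lie 1.0 kcal/mol or less apart count as too close to call; the zero of both barriers is the reactant at its lowest located minimum; the geometries come from B3LYP-D3(BJ)/def2-SVP for both kinds of energy, the harmonic frequencies from the same level; the level and the medium stay the same throughout: B3LYP-D3(BJ)/def2-SVP, in the gas phase; for the free energies every molecule counts as an ideal gas at 1 atm and 298.15 K. In electronic energy one finds a barrier of 37.1 kcal/mol for the 1,3-dioxolan-2-yl member and of 36.2 kcal/mol for the (methoxycarbonyl)methyl member, a gap of 0.9 kcal/mol: too close to call. The barriers in free energy are 32.6 kcal/mol for the 1,3-dioxolan-2-yl member and 31.5 kcal/mol for the (methoxycarbonyl)methyl member, a gap of 1.1 kcal/mol with the (methoxycarbonyl)methyl member as the lower. From electronic energy to free energy the 1,3-dioxolan-2-yl member's barrier moves by -4.5 kcal/mol and the (methoxycarbonyl)methyl member's by -4.7 kcal/mol; the gap, the (methoxycarbonyl)methyl member's barrier less the 1,3-dioxolan-2-yl member's, goes from -0.9 kcal/mol to -1.1 kcal/mol: a move of 0.2 kcal/mol. With 202 pairs of 157 reactions of this class counted, the sizes of the moves have these medians: 3.7 kcal/mol for a barrier, 0.2 kcal/mol for a gap; for eight of ten gaps the move is 0.5 kcal/mol or less; where the gap is called in electronic energy, in 95 pairs, the order holds in free energy in 82, turns in none and is too close to call in 13; the count holds this pair too. Where a further pair of the class comes in, the gap in electronic energy stands for the gap in free energy, give or take 0.5 kcal/mol in eight cases of ten; a barrier by itself moves by 3.7 kcal/mol in the median, at least twice as far as a gap (0.2 kcal/mol); what is counted is how the change of the kind of energy carries through a pair, not the error of the harmonic treatment. Worked on this pair: a move of 0.2 kcal/mol, within the 0.5 kcal/mol that eight of ten keep; and an order that cannot be called in electronic energy is called in free energy: the lower barrier is the (methoxycarbonyl)methyl member's.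

How often such an estimate holds was counted on some computed cases of the class; for further cases it may hold less often.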